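`C=C([N:7]=C)/[C:2](C)=[CH:6]\N`

Which bonds between C2, C6 and N7 have to be made or broken in this step, `C=C([N:7]=C)/[C:2](C)=[CH:6]\N>>C=C1[N+:7](=C)[C@@H:6](N)[C-:2]1C`? The class of this step gathers steps that start from one molecule, drawn from a public data set and recomputed alike, in each of which, as here, a carbon-nitrogen bond forms and a carbon-carbon double bond becomes a single bond. The sorting looks at the changing bonds and at which of them share an atom, at nothing beyond in the molecule; the members hold up to 10 non-hydrogen atoms. Read the drawing and you find the two changes: C6-N7 forms, and C2-C6 drops to a single bond. No bond is lost outright. Count the atoms on both sides and you find the same set, one molecule turning into an isomer of itself. What is the reactant, then? It is an open chain with no ring in it. Start at N7, which has a double bond to a methylene end and a single bond to an unlabelled carbon. That carbon carries a second methylene end through a double bond, and a single bond joins it to C2. What sits on C2? A methyl group, beside the double bond to C6. And on C6? One hydrogen and an amino group. What is new in the product? A four-membered ring made up of N7, C6, C2 and the unlabelled carbon. N7 now bears a formal positive charge and C2 a formal negative charge, and C6, with four different neighbours, is a stereocentre. On geometries from B3LYP-D3(BJ)/def2-SVP throughout: electronic energies in the gas phase, with barriers from the minimum at the reactant end of the path. 61.0 kcal/mol at M06-2X/def2-TZVP, 60.0 kcal/mol at ωB97M-V/def2-TZVP: this step's barrier moves by -1.0 kcal/mol between the two. For that change the class's median is -1.2 kcal/mol over 96 steps computed alike; eight of ten lie between -2.0 kcal/mol and 0.0 kcal/mol; this step lies inside that span. The rule to carry over to a next step of this class computed alike: barrier at M06-2X/def2-TZVP plus the class's median gives the barrier at ωB97M-V/def2-TZVP, within 1.2 kcal/mol for eight of ten or more of the steps counted. This step's own barriers, 61.0 kcal/mol at M06-2X/def2-TZVP and 60.0 kcal/mol at ωB97M-V/def2-TZVP, differ by 1.0 kcal/mol; the class's median added gives a sum of 59.8 kcal/mol, 0.2 kcal/mol away: within the allowance. This step belongs to the 96 steps counted.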